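`[CH2:7]=[N+:3]=[N-:8].C[C:1](C=O)=[CH2:6]>>C[C@@:1]1(C=O)[N:8]=[N:3][CH2:7][CH2:6]1`

`[CH2:7]=[N+:3]=[N-:8].C[C:1]([N+](=O)[O-])=[CH2:6]>>C[C@@:1]1([N+](=O)[O-])[N:8]=[N:3][CH2:7][CH2:6]1`

The pair shown is made of two reactions of a single class: from left to right as drawn, a 1,3-dipolar cycloaddition of a diazo compound to an alkene each time.

One group separates the two drawings: the formyl member has a formyl group on C1, the nitro member a nitro group. On the left-hand side of each reaction stand two molecules, diazomethane and an alkene whose double bond joins C6, a methylene end, to C1. On the right-hand side stands one molecule with a ring of five atoms: C1, N8, N3, C7 and C6. Two bonds are new in both members: C7-C6 forms between the diazomethane carbon and the methylene end, and N8-C1 forms between the end nitrogen and the substituted alkene carbon. Nothing breaks outright. C7-N3 drops to a single bond, and so does C6-C1. The formal charges on N3 and N8 are gone on the right-hand side. The changed group is bonded directly to C1, an atom whose bonds change: on the left a carbon of the double bond, on the right the ring carbon joined to N8.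

For both members the reaction energy is taken between the separate, relaxed molecules of the two sides, right-hand side less left-hand side; neither the kind of energy nor the medium changes: each number is an electronic reaction energy in the gas phase; the structures of reactants and products were optimised once, at B3LYP-D3(BJ)/def2-SVP, and both levels use them; two reaction energies within 1.0 kcal/mol of each other are too close to call; otherwise the more negative one is named as the lower.

The formyl member's reaction energy at B3LYP-D3(BJ)/def2-SVP amounts to -29.5 kcal/mol, the nitro member's to -33.6 kcal/mol, so that the nitro member lies 4.1 kcal/mol lower.

At B3LYP-D3(BJ)/def2-TZVP the reaction energy of the formyl member is -25.4 kcal/mol and that of the nitro member -29.2 kcal/mol; the nitro member's reaction energy is the lower of the two, by 3.8 kcal/mol.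

Subtracting the formyl member's reaction energy from the nitro member's gives the energy of a formal exchange: the nitro member's reaction forwards, the formyl member's backwards.

From B3LYP-D3(BJ)/def2-SVP to B3LYP-D3(BJ)/def2-TZVP, +4.1 kcal/mol is the shift of the formyl member's reaction energy and +4.4 kcal/mol that of the nitro member's; the difference was -4.1 kcal/mol and becomes -3.8 kcal/mol: a change of 0.3 kcal/mol.

In this class, where 132 pairs of 150 reactions are counted, this change of level shifts a reaction energy by 4.3 kcal/mol and the difference within a pair by 0.6 kcal/mol, median sizes; in eight pairs out of ten the difference changes by at most 1.1 kcal/mol; for the 92 pairs that can be ranked at B3LYP-D3(BJ)/def2-SVP, the ranking at B3LYP-D3(BJ)/def2-TZVP is the same in 80, reversed in none and too close to call in 12; that count includes this pair.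

On a further pair from this class, take the difference as it stands at B3LYP-D3(BJ)/def2-SVP and use that value at B3LYP-D3(BJ)/def2-TZVP: eight pairs out of ten stay within 1.1 kcal/mol; in 80 of the 92 ranked pairs the lower member stays the same; the 0.6 kcal/mol of a difference compares with 4.3 kcal/mol for a reaction energy on its own: at least double; the 1.1 kcal/mol reflects how the differences scatter, not how accurate either level is.

In this pair the difference changes by 0.3 kcal/mol, within the rule's 1.1 kcal/mol; the nitro member stays the lower member, at B3LYP-D3(BJ)/def2-SVP and at B3LYP-D3(BJ)/def2-TZVP.

How often such an estimate holds was counted on some computed cases of the class; for further cases it may hold less often.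

With the geometries unchanged, a better level, ωB97M-V/def2-TZVP, gives reaction energies of -35.4 kcal/mol for the formyl member and -39.2 kcal/mol for the nitro member.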